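Notes to self, starting with what sits where. The ring in `O=C1CC[N+:4](=[CH2:1])[N-:5]1` has five members. N4 and N5 are neighbours in it. N4 carries the formal positive charge and a methylene end, C1, joined to it by a double bond. N5 carries the formal negative charge and is bonded to the ring's carbonyl carbon. Two ring methylenes link that carbonyl carbon back to N4. The partner is `COC(OC)[CH:3]=[CH2:9]`: here C3 bears one hydrogen and the dimethoxymethyl group, and C9 is a methylene end, double-bonded to C3.

The whole step as drawn: `O=C1CC[N+:4](=[CH2:1])[N-:5]1.COC(OC)[CH:3]=[CH2:9]>>COC(OC)[C@@H:3]1[N:5]2C(=O)CC[N:4]2[CH2:1][CH2:9]1`. The step drawn here, read from left to right, is a 1,3-dipolar cycloaddition of an azomethine imine to an alkene.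

Reading across the arrow, C1-C9 forms and N5-C3 forms. C1-N4 drops to a single bond, and C9-C3 drops to a single bond. The formal charges on N4 and N5 are gone on the right. The drawn product `COC(OC)[C@H:3]1[CH2:9][CH2:1][N:4]2CCC(=O)[N:5]12` has two five-membered rings that share a nitrogen-nitrogen bond. The carbonyl and the two ring methylenes stay as they were drawn, and C3 keeps its dimethoxymethyl group. The transition state in this calculation is the endo one, with the dimethoxymethyl group as the reference group.

Convention for these notes: unless something else is named, barriers are counted from the complex of the two partners and given in electronic energy, in the gas phase, at B3LYP-D3(BJ)/def2-SVP. For the bonds, by bond order is meant the Wiberg bond order in the IAO basis, by charge the IAO charge.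

Where does the transition state lie? 41% of the stretch of the path in which the bonds change lies before the transition state. Now C1-C9 and N5-C3 at that place on the path. 41% into the stretch of the path in which the bonds change, the electronic energy at B3LYP-D3(BJ)/def2-SVP in the gas phase stands at 10.2 kcal/mol above the complex of the two partners; C1-C9 is 2.10 Å long (bond order 0.43), N5-C3 is 2.34 Å long (0.27).

How high is the barrier? The climb comes out as a barrier of 10.2 kcal/mol in electronic energy above the complex of the two partners at B3LYP-D3(BJ)/def2-SVP in the gas phase, with a barrier of 14.1 kcal/mol in electronic energy above the complex of the two partners at ωB97M-V/def2-TZVP//B3LYP-D3(BJ)/def2-SVP in the gas phase beside it.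

And how far have the two forming bonds come at the transition state? Early or late is judged here by the bond orders: on average the two forming bonds have come 35% of their way at the transition state (early under 40%, late over 60%), which makes it early; the place on the way, in per cent of the stretch, is a second measure.

Then C1-C9 and N5-C3 again. 97% into the stretch of the path in which the bonds change, the electronic energy at B3LYP-D3(BJ)/def2-SVP in the gas phase stands at 21.2 kcal/mol below the complex of the two partners; C1-C9 is 1.55 Å long (bond order 0.98), N5-C3 is 1.63 Å long (0.87). The point at 97% of that stretch is not the path's end: its energy stands 11.0 kcal/mol above the minimum at the product end of the path. The calculation gives a reaction energy that comes to -32.2 kcal/mol in electronic energy between the minima at the two ends of the path at B3LYP-D3(BJ)/def2-SVP in the gas phase.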